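Methanol, `CO`, carries a hydroxyl group on its single carbon, and the imine `C/N=C/c1ccc(C)cc1` carries an aromatic ring on the carbon of its carbon-nitrogen double bond and a methyl group on the nitrogen. The reaction as drawn is `[CH3:3][OH:6].Cc1ccc(/[CH:8]=[N:9]/C)cc1>>[CH2:3]=[O:6].Cc1ccc([CH2:8][NH:9]C)cc1`. As drawn, from left to right, this step is an uncatalysed transfer of two hydrogens from an alcohol to an imine. In the alcohol, C3 bears three hydrogens, one of them H3, and is singly bonded to O6, which bears H6. The alcohol holds no ring and no further functional group. In the imine, C8 bears one hydrogen and is joined to a benzene ring, and the para position of that ring holds a methyl group. The double bond runs from C8 to N9, and N9 bears its methyl group and no hydrogen. The alcohol gives up two hydrogens from two different atoms, one from carbon and one from oxygen: H3-C3 breaks and O6-H6 breaks. The imine takes them up at the two ends of its double bond: H3-C8 forms at the carbon and H6-N9 forms at the nitrogen. The hydrogen taken from carbon stays on carbon, and the hydrogen taken from oxygen arrives on nitrogen. C3-O6 rises to a double bond, and C8-N9 drops to a single bond. The aromatic ring and the two methyl groups of the imine stand outside these changes. The new carbonyl group belongs to formaldehyde, `[CH2:3]=[O:6]`, in which C3 now bears two hydrogens and O6 bears none. The other product is the secondary amine `C[NH:9][CH2:8]c1ccc(C)cc1`, in which C8 is now a methylene carbon and N9 bears a new N-H bond. On geometries from B3LYP-D3(BJ)/def2-SVP throughout: electronic energies in the gas phase, with barriers from the separated molecules. At B3LYP/def2-SVP this step's barrier is 27.3 kcal/mol, at B3LYP-D3(BJ)/def2-SVP 21.0 kcal/mol: a move by -6.3 kcal/mol. Its class, 76 steps computed alike, has a median of -6.5 kcal/mol for that change, with eight of ten from -7.9 kcal/mol to -5.5 kcal/mol: this step lies inside that span. For a next step of this class computed alike: add the class's median to the barrier at B3LYP/def2-SVP and allow for 1.4 kcal/mol: in eight of ten or more of these steps the sum lay that near the barrier at B3LYP-D3(BJ)/def2-SVP. For this step too the sum came within the allowance: 20.8 kcal/mol, 0.2 kcal/mol from its barrier at B3LYP-D3(BJ)/def2-SVP; without the median added the miss is 6.3 kcal/mol; this step is one of the 76 steps counted. This step's barrier is better taken from ωB97M-V/def2-TZVP, which on the same geometries gives 31.2 kcal/mol.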